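`CS(=O)(=O)[N:7]=[N+:8]=[N-:1].C[C:9](CC#N)=[CH2:6]`

The ring in which the bonds change holds five atoms: N7, N8 and N1 of the azide and C6 and C9 of the alkene. The reaction as drawn is `CS(=O)(=O)[N:7]=[N+:8]=[N-:1].C[C:9](CC#N)=[CH2:6]>>CS(=O)(=O)[N:7]1[N:8]=[N:1][CH2:6][C@@:9]1(C)CC#N`. The step drawn here, read from left to right, is a 1,3-dipolar cycloaddition of an azide to an alkene. On the left stand two separate molecules. The azide `CS(=O)(=O)[N:7]=[N+:8]=[N-:1]` is a chain of three nitrogens, N7, N8 and N1, with N8 formally positive and N1 formally negative; N7 carries the methanesulfonyl group. The alkene `[CH2:6]=[C:9](C)CC#N` has its double bond between C6 and C9. C6 is the methylene end, and C9 bears a methyl group and a cyanomethyl group. Two bonds form, N7-C9 and N1-C6. Each joins an end of the nitrogen chain to an end of the double bond, so a ring closes. N7-N8 drops to a single bond, and C9-C6 drops to a single bond. The sulfur of the methanesulfonyl group and the cyano group keep their bonds as drawn. In the product `C[C@@:9]1(CC#N)[CH2:6][N:1]=[N:8][N:7]1S(C)(=O)=O`, N7 still carries the methanesulfonyl group and is joined to N8 and C9, and C9 is bonded to N7, C6, the methyl group and the cyanomethyl group. N1 stands between N8 and C6.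

From these structures the reaction can be followed along its path, atom by atom. Unless something else is named, an energy here is an electronic energy at B3LYP-D3(BJ)/def2-SVP in the gas phase and a barrier is counted from the complex of the two partners. In the same way, bond orders are Wiberg bond orders in the IAO basis and charges are IAO charges. On the climb, the pairs to read are N7 with C9 and N1 with C6, the atoms of the two forming bonds. Once 25% of the stretch of the path in which the bonds change lies behind, the electronic energy at B3LYP-D3(BJ)/def2-SVP in the gas phase has come to 18.9 kcal/mol above the complex of the two partners; N7-C9 measures 2.38 Å (bond order 0.14), N1-C6 measures 2.29 Å (0.21). Where does the transition state lie? The transition state lies at 39% of the stretch of the path in which the bonds change. How high does it stand? The calculation gives a barrier that comes to 20.5 kcal/mol above the complex of the two partners, in electronic energy at B3LYP-D3(BJ)/def2-SVP in the gas phase, beside a barrier that comes to 25.0 kcal/mol above the complex of the two partners, in electronic energy at ωB97M-V/def2-TZVP//B3LYP-D3(BJ)/def2-SVP in the gas phase. How far have the two forming bonds come at that point? At the transition state the two forming bonds stand, on average, at 33% of their change in bond order; under 40% counts as early and over 60% as late, so it is early; the per cent of the stretch measures something else, the place on the way. The path has a single stage. Beyond the transition state, the pairs to read are still N7 with C9 and N1 with C6. Once 99% of the stretch of the path in which the bonds change lies behind, the electronic energy at B3LYP-D3(BJ)/def2-SVP in the gas phase has come to 8.9 kcal/mol below the complex of the two partners; N7-C9 measures 1.64 Å (bond order 0.85), N1-C6 measures 1.50 Å (0.98). The path goes on beyond the point at 99% of that stretch: the energy there is still 11.2 kcal/mol above the minimum at the product end of the path. The step has a -20.1 kcal/mol reaction energy between the minima at the two ends of the path, in electronic energy at B3LYP-D3(BJ)/def2-SVP in the gas phase.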